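`c1coc(C[CH:8]=[O+:9][BH3-:1])c1`

You have two bonds to watch, H1-C8 and B1-H1, in the reaction as drawn: `c1coc(C[CH:8]=[O+:9][BH3-:1])c1>>c1coc(C[CH2:8][O:9][BH2:1])c1`. As drawn, from left to right, this step is a hydride shift from boron to carbon in the Lewis adduct of a borane and a carbonyl compound. What stands on the left? An aldehyde bound through its oxygen to a borane: O9 carries a formal positive charge and B1 a formal negative one. C8 bears one hydrogen and a methylene group, and that methylene group links it to a furan ring. B1 bears three hydrogens, and H1 is one of them. What stands on the right? An alkoxyborane with no formal charges. C8 now bears two hydrogens, the former H1 and the one it had, beside the methylene group. O9 links C8 to B1, and B1 bears two hydrogens. Which bonds differ between the two sides? H1-C8 is the new bond, B1-H1 is lost, and C8-O9 drops from a double to a single bond. Reaction energies are differences between the reactant and the product, each at its lowest located minimum; only the level of the energy changes: the geometries are those of B3LYP-D3(BJ)/def2-SVP; electronic energies in the gas phase are used throughout. This step's reaction energy reads -40.8 kcal/mol at B3LYP-D3(BJ)/def2-SVP and -39.5 kcal/mol at B3LYP-D3(BJ)/def2-TZVP: the reaction energy shifts by +1.3 kcal/mol. For this class (253 counted steps), the median shift is +1.1 kcal/mol, with eight of ten between +0.3 kcal/mol and +1.5 kcal/mol; this step is among those counted and lies inside that span. As to a further step of the class, the class's rule gives its reaction energy at B3LYP-D3(BJ)/def2-TZVP as the one at B3LYP-D3(BJ)/def2-SVP plus 1.1 kcal/mol, with a margin of 0.8 kcal/mol, that span's farthest reach from its median; such a margin covers the move from one level to the other and says nothing of the error left at the second. For this step the rule yields -40.8 kcal/mol plus 1.1 kcal/mol, that is -39.7 kcal/mol, against -39.5 kcal/mol at B3LYP-D3(BJ)/def2-TZVP, a gap of 0.2 kcal/mol, inside the margin.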